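Start from the drawing and take nothing else on trust: `C/[N:1]=[N+:5](\C)[N-:8]C(=O)C(F)(F)F.[CH:9]#[CH:6]>>C[N:1]1[N:5](C)[N:8](C(=O)C(F)(F)F)[CH:6]=[CH:9]1`. The left-hand partner is a chain of three nitrogens, N1, N5 and N8. N1 carries a methyl group and is double-bonded to N5. N5, the middle atom, carries the second methyl group and the formal positive charge. N8 carries the formal negative charge and a trifluoroacetyl group, so the carbonyl carbon stands directly on N8 and the trifluoromethyl group stands one atom beyond that carbon. The two ends of the chain therefore differ: a methyl group on N1, an acyl group on N8. The other partner is acetylene: C9 and C6 each carry one hydrogen and no other group, and the two carbons are alike as drawn. The step drawn here, read from left to right, is a 1,3-dipolar cycloaddition of an azimine to an alkyne.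

Two bonds must form, N1-C9 and N8-C6. N1-N5 drops to a single bond. C9-C6 is triple on the left and double on the right. The product as drawn holds a ring of five atoms and shows no formal charges. In it, N1 is bonded to its methyl carbon, N5 and C9; N8 is bonded to N5, C6 and the carbonyl carbon.

Lengths and energies lie beyond the drawing, and for those the calculation is the one witness. Two conventions come with it. By bond order is meant the Wiberg bond order in the IAO basis. Barriers are counted from the complex of the two partners; unless something else is named they are given in electronic energy, in the gas phase, at B3LYP-D3(BJ)/def2-SVP.

Where on the path does the transition state lie? The transition state comes at 41% of the stretch of the path in which the bonds change. How far have the bond changes come at that point? Judged by how far the bond changes have come, the transition state is early. And what do N1-C9 and N8-C6 look like at the top, in length and in bond order? 41% into the stretch of the path in which the bonds change, the electronic energy at B3LYP-D3(BJ)/def2-SVP in the gas phase stands at 12.8 kcal/mol above the complex of the two partners; N1-C9 is 2.09 Å long (bond order 0.36), N8-C6 is 2.19 Å long (0.29).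

How high is the barrier a sceptic has to accept? The calculation gives a 12.8 kcal/mol barrier in electronic energy above the complex of the two partners at B3LYP-D3(BJ)/def2-SVP in the gas phase. A second level gives a 16.5 kcal/mol barrier in electronic energy above the complex of the two partners at ωB97M-V/def2-TZVP//B3LYP-D3(BJ)/def2-SVP in the gas phase. The path runs in one stage.

What has become of N1-C9 and N8-C6 further along? 98% into the stretch of the path in which the bonds change, the electronic energy at B3LYP-D3(BJ)/def2-SVP in the gas phase stands at 37.7 kcal/mol below the complex of the two partners; N1-C9 is 1.44 Å long (bond order 1.08), N8-C6 is 1.55 Å long (0.92). At 98% of that stretch the path is not yet at its end: the energy there lies 16.4 kcal/mol above the minimum at the product end of the path. The step as a whole carries a -54.1 kcal/mol reaction energy in electronic energy between the minima at the two ends of the path at B3LYP-D3(BJ)/def2-SVP in the gas phase.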